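`CCC(=O)c1ccc(/[C:2]([N:6]=[N+:7]=[N-:5])=[N:4]\C)cc1`

The question: how high is the barrier of this step, and how far does that number differ from one level of theory to another?

A benzene ring carries a propanoyl group and, in the para position to it, C2. Besides the benzene ring, C2 holds two further groups: an azide chain, bound through N6 and running on through N7 to N5, and a double bond to N4, which bears a methyl group. N7 carries a formal positive charge and N5 a formal negative one. As drawn, the reaction is `CCC(=O)c1ccc(/[C:2]([N:6]=[N+:7]=[N-:5])=[N:4]\C)cc1>>CCC(=O)c1ccc(-[c:2]2[n:6][n:7][n:5][n:4]2C)cc1`. The product holds a five-membered ring of one carbon and four nitrogen atoms. One new bond is needed to make it: N4-N5 forms. The step drawn here, read from left to right, is an azide-tetrazole ring closure.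

The saddle point and the minima on both sides were optimised at B3LYP-D3(BJ)/def2-SVP in the gas phase, and every other level here is a single point on those geometries. What is the barrier at the level of the geometry, what is the reaction energy there, and how far do the two numbers differ elsewhere? What follows is electronic energy at B3LYP-D3(BJ)/def2-SVP in the gas phase wherever nothing else is named, with each barrier counted from the reactant at its lowest located minimum. For the step, the calculation finds a barrier in electronic energy above the reactant at its lowest located minimum at B3LYP-D3(BJ)/def2-SVP in the gas phase that comes to 13.1 kcal/mol. Between its two sides stands a reaction energy in electronic energy between the separate, relaxed molecules of the two sides at B3LYP-D3(BJ)/def2-SVP in the gas phase that comes to -18.2 kcal/mol.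

The next level in line changes the basis set. What does the step look like there? Its saddle point now stands at a barrier in electronic energy above the reactant at its lowest located minimum at B3LYP-D3(BJ)/def2-TZVP//B3LYP-D3(BJ)/def2-SVP in the gas phase that comes to 13.8 kcal/mol. The two sides are separated by a reaction energy in electronic energy between the separate, relaxed molecules of the two sides at B3LYP-D3(BJ)/def2-TZVP//B3LYP-D3(BJ)/def2-SVP in the gas phase that comes to -16.7 kcal/mol. In electronic energy in the gas phase, the change from B3LYP-D3(BJ)/def2-SVP to B3LYP-D3(BJ)/def2-TZVP//B3LYP-D3(BJ)/def2-SVP moves the barrier, counted from the reactant at its lowest located minimum, by 0.7 kcal/mol, which counts as about the same.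

Another basis set follows. Here the step has a barrier in electronic energy above the reactant at its lowest located minimum at B3LYP-D3(BJ)/6-31G(d)//B3LYP-D3(BJ)/def2-SVP in the gas phase that comes to 11.6 kcal/mol. For the two sides, the calculation arrives at a reaction energy in electronic energy between the separate, relaxed molecules of the two sides at B3LYP-D3(BJ)/6-31G(d)//B3LYP-D3(BJ)/def2-SVP in the gas phase that comes to -20.9 kcal/mol. In electronic energy in the gas phase, the change from B3LYP-D3(BJ)/def2-SVP to B3LYP-D3(BJ)/6-31G(d)//B3LYP-D3(BJ)/def2-SVP lowers the barrier, counted from the reactant at its lowest located minimum, by 1.5 kcal/mol.

One more level remains to examine, on the same basis set. The step shows a barrier in electronic energy above the reactant at its lowest located minimum at B3LYP/6-31G(d)//B3LYP-D3(BJ)/def2-SVP in the gas phase that comes to 12.1 kcal/mol. Its two sides stand apart by a reaction energy in electronic energy between the separate, relaxed molecules of the two sides at B3LYP/6-31G(d)//B3LYP-D3(BJ)/def2-SVP in the gas phase that comes to -20.6 kcal/mol. In electronic energy in the gas phase, the change from B3LYP-D3(BJ)/def2-SVP to B3LYP/6-31G(d)//B3LYP-D3(BJ)/def2-SVP moves the barrier, counted from the reactant at its lowest located minimum, by 0.9 kcal/mol, which counts as about the same.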